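From `CC(C)(C)[C:1]#[N+:7][N-:3]C.Br[C:2]#[CH:6]>>CC(C)(C)[c:1]1[n:7][n:3](C)[cH:6][c:2]1Br`, the bonds to be made are C1-C2 and N3-C6, and the bonds that give up their triple order are C1-N7 and C2-C6. As drawn, from left to right, this step is a 1,3-dipolar cycloaddition of a nitrile imine to an alkyne.

What does the nitrile imine bring? `C[N-:3][N+:7]#[C:1]C(C)(C)C` is an open chain of three heavy atoms in a row: C1, N7 and N3. C1 carries a tert-butyl group and is joined to N7 by a triple bond. N7 bears the formal positive charge and is joined to N3 by a single bond. N3 bears the formal negative charge and a methyl group. The two ends of that chain, C1 and N3, take up the new bonds, and N7, in the middle, takes up none.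

What does the alkyne bring? `[CH:6]#[C:2]Br` is two carbons joined by a triple bond, C2-C6. C2 carries a bromine atom, and C6 carries a hydrogen atom at the terminal position. Each of these two carbons takes up one new bond.

Which end meets which? C1 is joined to C2, so the carbon with the tert-butyl group meets the carbon with the bromine. N3 is joined to C6, so the nitrogen with the methyl group meets the carbon with the hydrogen.

Does anything break outright? Nothing does, as drawn: each atom keeps every neighbour it had in its reactant.

What is new in `C[n:3]1[cH:6][c:2](Br)[c:1](C(C)(C)C)[n:7]1`? It has a five-membered ring of C1, N7, N3, C6 and C2, closed by C1-C2 and N3-C6, and C1-N7 and C2-C6 are now bonds of that ring. C1 bears the tert-butyl group, C2 the bromine, C6 the hydrogen and N3 the methyl group. The formal charges drawn on N7 and N3 are gone.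

Geometries from B3LYP-D3(BJ)/def2-SVP; on them electronic energies in the gas phase, barriers from the separated molecules. 2.5 kcal/mol at B3LYP-D3(BJ)/def2-SVP, 6.0 kcal/mol at ωB97M-V/def2-TZVP: this step's barrier moves by +3.5 kcal/mol between the two. Of its class 103 steps are computed alike: for them that move has a median of +3.5 kcal/mol, and eight of ten lie between +2.6 kcal/mol and +4.8 kcal/mol: this step lies inside that span. What to allow for on a next step of this class computed alike: 1.3 kcal/mol around the barrier at B3LYP-D3(BJ)/def2-SVP with the class's median added, as in eight of ten or more of these steps. For this step the sum is 6.0 kcal/mol and the barrier at ωB97M-V/def2-TZVP 6.0 kcal/mol: 0.0 kcal/mol apart, within the allowance; taken as it is, the barrier at B3LYP-D3(BJ)/def2-SVP misses that at ωB97M-V/def2-TZVP by 3.5 kcal/mol; this step is one of the 103 steps counted.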